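In `COc1cccc([N+:6]([CH-:5][C:2](C)=[CH2:3])=[CH2:7])c1>>COc1cccc([N:6]2[CH:5]=[C:2](C)[CH2:3][CH2:7]2)c1`, the bond to be made is C7-C3, and the bonds to be cut back from double to single are N6-C7 and C2-C3. As drawn, from left to right, this step is a 1,5-electrocyclisation of a C-vinyl azomethine ylide. The reactant carries separated formal charges, the positive one on N6 and the negative one on C5. N6 bears a phenyl ring with a methoxy group meta to the nitrogen; it is doubly bonded to the methylene carbon C7 and singly bonded to C5. C5 carries one hydrogen and is joined to C2, which bears a methyl group and is doubly bonded to the methylene carbon C3. In the product, C5-C2 rises to a double bond, and the new bond from C7 to C3 closes a five-membered ring of N6, C5, C2, C3 and C7. The product carries no formal charge on N6 or C5. As its zero a barrier has the reactant at its lowest located minimum; every structure stays as optimised in the gas phase; a solvent model changes the energy alone; the barriers told here are electronic energies, all at B3LYP-D3(BJ)/def2-SVP. This step has a barrier of 8.1 kcal/mol in a conductor-like polarizable continuum model of acetonitrile and one of 7.6 kcal/mol in the SMD (solvation model based on density) continuum model of acetonitrile, a shift of -0.5 kcal/mol with the change of model. Taking the 169 counted steps of the class together, the same change of model shifts the barrier by -0.5 kcal/mol in the median, and by -0.6 kcal/mol to -0.3 kcal/mol in eight of ten; this step is one of the counted; it lies within that span. For a further step that belongs to this class, the estimate of the barrier in the SMD model of acetonitrile is the value in the conductor-like model of acetonitrile less 0.5 kcal/mol; the margin on that is 0.2 kcal/mol, the span's greatest distance from the median; that margin is on the change of model alone. Put to this step, the rule gives 8.1 kcal/mol less 0.5 kcal/mol, or 7.6 kcal/mol: to the tenth the barrier computed in the SMD model of acetonitrile; the barrier in the conductor-like model of acetonitrile, left as it is, lies 0.5 kcal/mol from the value computed in the SMD model of acetonitrile.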